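Let us start with what the drawing shows. Our reactant is `C=C(/C=N/N)CC`, with labels `C=[C:3](/[CH:8]=[N:4]/N)[CH2:2][CH3:1]`. C3 is an alkene carbon that carries three things: a terminal methylene group, the ethyl group made of C2 and C1, and the carbon C8. C8 is doubly bonded to N4, and N4 bears an amino group. H1 sits on C1, the end of the ethyl group. Count round from H1 through C1, C2, C3, C8 and N4 and we have a ring of six atoms.

The products are `[CH2:1]=[CH2:2]` and `C=[C:3]=[CH:8][NH:4]N`. Reading across the arrow, N4-H1 forms. C1-H1 breaks, and C2-C3 breaks. C2-C1 rises to a double bond, C3-C8 rises to a double bond, and C8-N4 drops to a single bond. The methylene group on C3 keeps its double bond, so C3 ends up with two of them.

What would one expect from the structures alone? The forecaster reasoned that moving the hydrogen onto a nitrogen with a lone pair should be the easier part. It reasoned that the carbon-carbon cleavage should be the harder part, so it expected N4-H1 to change before C2-C3. The forecaster pictured one transition state with no intermediate on the way. The forecaster thought that giving up the conjugated imine for an allene and ethylene should cost energy, so it expected the transition state to be late. For the barrier it expected a value set by two things, a nitrogen acceptor that should soften the cost and an allene product that should add to it.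

Now we walk the path, and we need our conventions. For energies: unless something else is named, an energy here is an electronic energy at B3LYP-D3(BJ)/def2-SVP in the gas phase, and a barrier is counted from the minimum at the reactant end of the path. For the bonds: the charges are IAO charges and the bond orders are of Wiberg's kind, in the IAO basis.

The place to look is the top of the climb, with an eye on where H1 stands between C1 and N4 and on the distance from C2 to C3. The calculation gives this geometry: at 54% of the stretch of the path in which the bonds change the electronic energy at B3LYP-D3(BJ)/def2-SVP in the gas phase is 74.9 kcal/mol above the minimum at the reactant end of the path, with N4-H1 at 1.10 Å (bond order 0.70), C1-H1 at 1.69 Å (0.19), C2-C3 at 2.05 Å (0.45). On the position of that point: the blind forecast that the transition state would be late holds: judged by how far the bond changes have come, the transition state is late.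

Which of the three bonds is how far there? Between the hydrogen transfer and the cleavage, N4-H1 is further along than C2-C3 at the transition state. For the two bonds to H1, C1-H1 and N4-H1 are about equally far along at the transition state. On the sequence along the whole path: the blind forecast that N4-H1 would change before C2-C3 along the path has the numbers leaning in its favour: they put N4-H1 ahead, though not by enough on every measure for a firm call.

Next we go on to the product end and look at the same three distances once ethylene is leaving. There, at 99% of the stretch of the path in which the bonds change the electronic energy at B3LYP-D3(BJ)/def2-SVP in the gas phase is 64.7 kcal/mol above the minimum at the reactant end of the path, with N4-H1 at 1.02 Å (bond order 0.85), C1-H1 at 2.04 Å (0.04), C2-C3 at 2.54 Å (0.08). On the shape of the path: the blind forecast that the path would run in one stage holds: the path runs in one stage.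

That leaves the height. For the path itself the calculation gives a barrier of 74.9 kcal/mol in electronic energy above the minimum at the reactant end of the path at B3LYP-D3(BJ)/def2-SVP in the gas phase. On the same geometries the second method gives a barrier of 78.9 kcal/mol in electronic energy above the minimum at the reactant end of the path at ωB97M-V/def2-TZVP//B3LYP-D3(BJ)/def2-SVP in the gas phase. On the height: the blind forecast of 47.0 kcal/mol for the barrier in electronic energy above the minimum at the reactant end of the path at B3LYP-D3(BJ)/def2-SVP in the gas phase came out 27.9 kcal/mol too low.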